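The question is this: what barrier does `C[S@+]([O-])c1nc2ccc(Cl)cc2n[c:8]1[Cl:9].[c:4]1([O-:1])ccccc1>>C[S@+]([O-])c1nc2ccc(Cl)cc2n[c:8]1[O:1][c:4]1ccccc1.[Cl-:9]` have, and how long are the two changing bonds at the transition state?

The forecaster thought that C8 should be strongly activated. It reasoned that the adjacent ring nitrogen could take up negative charge. It also reasoned that the methylsulfinyl group on the neighbouring ring carbon should withdraw electrons. The forecaster judged that the second ring nitrogen and the remote chlorine would help spread the incoming charge.

The drawing shows an attack of an anion on an aromatic carbon that carries a halogen.

In the drawn structures the substrate bears chlorine on C8, and the phenoxide bears its negative charge on O1. C8-O1 forms and C8-Cl9 breaks. In the product O1 joins C8 to C4, and chloride stands apart.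

The forecaster assumed that the two partners would be strongly bound in the gas phase. It reasoned that the barrier would have to be paid from that bound state and would not vanish. The forecaster argued that the phenoxide would have to give up internal stabilisation as charge passed into the ring. Against this, the ring should accept charge very well, and chloride should be a good leaving group. The forecaster concluded that these effects would balance at one figure for the barrier. It expected the formation of the carbon-oxygen bond to set the highest point. It expected C8-O1 to be longer than a normal single bond at the saddle point. The forecaster reasoned that charge would go mainly into the ring rather than directly onto chlorine, so C8-Cl9 should be stretched only moderately.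

Energies and geometries are those of a neural network potential named OrbMol v2.

Here, the measure is gas-phase electronic energy, from the complex of the two partners. In addition, GFN2-xTB provided the Wiberg bond orders and the charges.

The calculation gives a barrier of 9.7 kcal/mol. The blind forecast of 9.0 kcal/mol for the barrier turned out 0.7 kcal/mol too low. For the overall step there is a reaction energy that comes to -23.7 kcal/mol from one end of the path to the other, where the products remain together as one complex. The start is one located arrangement of the partners, in one conformer, which need not be the lowest.

On the oxygen side, the optimised structures have a C8-O1 separation of 1.34 Å at the product end and a C8-O1 distance of 1.83 Å at the transition state. The forecast of 1.92 Å for C8-O1 lay 0.09 Å too long.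

Bond orders add C8-O1 with a bond order of 0.44, C4-O1 with a bond order of 1.18 and C8-Cl9 with a bond order of 0.90.

On the chlorine side come a C8-Cl9 distance of 1.73 Å at the reactant end and a C8-Cl9 distance of 1.78 Å at the saddle. The forecast of 1.88 Å for C8-Cl9 turned out 0.10 Å too long. The potential aims to copy ωB97M-V/def2-TZVPD. To match DFT on steps of this kind, the energy of the saddle point was lowered by three tenths of a kcal/mol.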